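Look at what hangs on each reacting atom in `C1CC1[N+:5](=[CH2:1])[O-:6].COC(=O)CC[C:2]#[CH:7]>>COC(=O)CC[C:2]1=[CH:7][O:6][N:5](C2CC2)[CH2:1]1`. On the left-hand partner a cyclopropyl ring sits on N5, and the same nitrogen also carries O6 and the methylene carbon C1. As drawn, N5 has the formal plus charge and O6 the formal minus charge. On the other partner the triple bond runs between C2 and C7. C7 is the bare end, with a single hydrogen on it. C2 carries a chain of two methylene groups, and that chain ends in the methyl ester group. The ester group itself sits on none of the reacting atoms.

As drawn, from left to right, this step is a 1,3-dipolar cycloaddition of a nitrone to an alkyne.

Reading across the arrow, two bonds form: C1-C2 and O6-C7. The methylene end of one partner goes to the chain-bearing carbon of the other, and O6 goes to the bare end C7. C1-N5 drops to a single bond, and C2-C7 goes from triple to double as drawn. The drawn product holds a five-membered ring, with the cyclopropyl ring still on N5 and the ester chain still on C2.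

For the numbers that come next, energies are given in electronic energy at B3LYP-D3(BJ)/def2-SVP in the gas phase and a barrier is counted from the complex of the two partners, unless something else is named, and bond orders are Wiberg bond orders in the IAO basis and charges are IAO charges.

How far apart do C1 and C2 stand, and O6 and C7, at a point on the climb? 24% of the way along the stretch of the path in which the bonds change, the electronic energy at B3LYP-D3(BJ)/def2-SVP in the gas phase lies 14.0 kcal/mol above the complex of the two partners; C1-C2 measures 2.37 Å (bond order 0.17), O6-C7 measures 2.28 Å (0.16).

How high is the climb at its top? The calculation puts it at a barrier of 17.3 kcal/mol at B3LYP-D3(BJ)/def2-SVP in the gas phase, in electronic energy, above the complex of the two partners, with a barrier of 20.6 kcal/mol at ωB97M-V/def2-TZVP//B3LYP-D3(BJ)/def2-SVP in the gas phase, in electronic energy, above the complex of the two partners beside it.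

And where on the path does that top stand? The transition state lies at 41% of the stretch of the path in which the bonds change.

How far have the two forming bonds come by that point, on the measure of bond order? The two forming bonds have made 34% of their change in bond order at the transition state, on average: by that measure (under 40% early, over 60% late) it is early; where it lies on the way, in per cent of the stretch, is another measure. As for the profile, the path runs in one stage.

Now look again at C1 and C2, and at O6 and C7, on the other side of the top. 96% of the way along the stretch of the path in which the bonds change, the electronic energy at B3LYP-D3(BJ)/def2-SVP in the gas phase lies 26.1 kcal/mol below the complex of the two partners; C1-C2 measures 1.56 Å (bond order 0.95), O6-C7 measures 1.51 Å (0.95). The point at 96% of that stretch is not the path's end: its energy stands 11.2 kcal/mol above the minimum at the product end of the path. The step as drawn comes with a -37.3 kcal/mol reaction energy at B3LYP-D3(BJ)/def2-SVP in the gas phase, in electronic energy, between the minima at the two ends of the path.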